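`[CH2:7]=[CH:2][CH:1]=[O:3].CCO[CH:6]=[CH2:4]>>CCO[C@@H:6]1[O:3][CH:1]=[CH:2][CH2:7][CH2:4]1`

`FC(F)(F)[C:1]([CH:2]=[CH2:7])=[O:3].CCO[CH:6]=[CH2:4]>>CCO[C@@H:6]1[O:3][C:1](C(F)(F)F)=[CH:2][CH2:7][CH2:4]1`

One class holds both reactions shown: taken from left to right as drawn, either one is a hetero-Diels-Alder reaction of a heterodiene with an alkene.

The alkene on the left-hand side is the same in the formyl member and the trifluoroacetyl member: a methylene end, C4, double-bonded to C6, the carbon that carries the ethoxy group. Beside it stands the heterodiene, a chain of four atoms running C7, C2, C1, O3, with double bonds at C7-C2 and C1-O3. The right-hand side of each reaction is a single molecule, a six-membered ring made of O3, C1, C2, C7, C4 and C6. It has two bonds that the left-hand side lacks: C7-C4 and O3-C6. The double bonds C7-C2, C1-O3 and C4-C6 are gone, each dropping to a single bond, and C2-C1 rises to a double bond. The one thing changed between the members is the group on C2: formyl in one, trifluoroacetyl in the other. Within that group, the difference is what C1 carries: a hydrogen in the formyl member, a trifluoromethyl group in the trifluoroacetyl member. C1 is itself an atom whose bonds change, so the trifluoromethyl group stands directly on such an atom on the left-hand side. On the right-hand side it stands on the same carbon, now the ring atom between O3 and C2.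

At neither level is a structure relaxed again: reactants and products stand as optimised at B3LYP-D3(BJ)/def2-SVP; a difference of 1.0 kcal/mol or less is too close to call; above that, the lower reaction energy is the more negative or less positive one; either member's reaction energy is a difference between the separate, relaxed molecules of the two sides: right-hand side less left-hand side; only the level changes; the reaction energies stay electronic and in the gas phase.

At B3LYP-D3(BJ)/def2-SVP, -34.3 kcal/mol is computed as the reaction energy of the formyl member, -40.2 kcal/mol as that of the trifluoroacetyl member; the trifluoroacetyl member's reaction energy is the lower of the two, by 5.9 kcal/mol.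

For the reaction energy at ωB97M-V/def2-TZVP the calculation returns -33.7 kcal/mol for the formyl member and -39.5 kcal/mol for the trifluoroacetyl member, so that the trifluoroacetyl member lies 5.8 kcal/mol lower.

Run the trifluoroacetyl member's reaction forwards and the formyl member's backwards, on paper: the energy of that exchange is the trifluoroacetyl member's reaction energy less the formyl member's.

The step from B3LYP-D3(BJ)/def2-SVP to ωB97M-V/def2-TZVP changes the reaction energy of the formyl member by +0.6 kcal/mol and that of the trifluoroacetyl member by +0.7 kcal/mol; that takes the difference from -5.9 kcal/mol to -5.8 kcal/mol: a change of 0.1 kcal/mol.

From 141 reactions of this class 112 pairs were formed and counted: a pair's difference changes by a median of 0.2 kcal/mol, against 0.7 kcal/mol for a reaction energy alone, both as sizes; in eight pairs out of ten the change is 0.6 kcal/mol or less; a lower member can be named at B3LYP-D3(BJ)/def2-SVP in 76 pairs: at ωB97M-V/def2-TZVP the same member is lower in 74, the other in none, and the call is too close in 2; this pair was itself counted.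

If the pair is a new one of this class, no correction is applied: the difference at B3LYP-D3(BJ)/def2-SVP is taken over at ωB97M-V/def2-TZVP, and eight times out of ten that misses by 0.6 kcal/mol or less; in 74 of the 76 ranked pairs the lower member stays the same; one reaction energy alone shifts by 0.7 kcal/mol in the median, at least double the 0.2 kcal/mol of a difference; what is measured is the change of level, not the error of either level.

This pair's own difference changes by 0.1 kcal/mol between the two settings, within the rule's 0.6 kcal/mol; the ranking is the same both times: the trifluoroacetyl member lies lower at B3LYP-D3(BJ)/def2-SVP and at ωB97M-V/def2-TZVP.

How often such an estimate holds was counted on some computed cases of the class; for further cases it may hold less often.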